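When `O=[C:2]=[C:3](Cl)Cl` meets `CC(C)(Br)[C:8]#[CH:6]`, which end of the triple bond ends up on the carbonyl carbon?

Read the labels with me. In the ketene, C2 is the carbonyl carbon, double-bonded to oxygen on one side and to C3 on the other, and C3 carries the two chlorines. In the alkyne, C6 is the terminal carbon with its hydrogen, and C8 is joined to the carbon that holds the bromine and the two methyl groups. What has to happen? Each ketene carbon must bind one alkyne carbon, so a four-membered ring closes. There are two ways to pair them up, and you can write both down from the structures alone.

One pairing joins the unsubstituted carbon to the carbonyl carbon: `O=[C:2]=[C:3](Cl)Cl.CC(C)(Br)[C:8]#[CH:6]>>CC(C)(Br)[C:8]1=[CH:6][C:2](=O)[C:3]1(Cl)Cl`. Here the new bonds are C2-C6 and C3-C8, and the product is `CC(C)(Br)C1=CC(=O)C1(Cl)Cl`. The other pairing joins the substituted carbon to the carbonyl carbon: `O=[C:2]=[C:3](Cl)Cl.CC(C)(Br)[C:8]#[CH:6]>>CC(C)(Br)[C:8]1=[CH:6][C:3](Cl)(Cl)[C:2]1=O`. Here the new bonds are C2-C8 and C3-C6, and the product is `CC(C)(Br)[C:8]1=[CH:6][C:3](Cl)(Cl)[C:2]1=O`. In both, C3-C2 drops to a single bond and the triple bond between C6 and C8 becomes a double bond.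

That leaves you three questions. How far has each new bond come at the transition state? How high is each barrier? And what sets the two transition states apart?

Start with the bonds. To follow them you need a yardstick: the bond orders are of Wiberg's kind, in the IAO basis, at B3LYP-D3(BJ)/def2-SVP. What does the saddle point look like on the unsubstituted carbon path? The optimised structure has C3-C8 at 2.91 Å and C2-C6 at 1.86 Å at the transition state of the unsubstituted carbon to carbonyl carbon path. How far have those two bonds travelled? C2-C6 has made 41% of its change in bond order, and C3-C8 has made 7% of its change in bond order.

Now turn to the other pairing, where C2 and C3 swap their partners. Its saddle point has C3-C6 at 2.76 Å and C2-C8 at 1.74 Å at the transition state of the substituted carbon to carbonyl carbon path. And the bond orders? C2-C8 has made 53% of its change in bond order, and C3-C6 has made 14% of its change in bond order.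

Now for the energy. Both paths start from the same two molecules. For the heights, unless something else is named, barriers are counted from the separated molecules and given in electronic energy, in the gas phase, at ωB97M-V/def2-TZVP//B3LYP-D3(BJ)/def2-SVP. How do the two paths compare? In the calculation, going from the substituted carbon to carbonyl carbon path to the unsubstituted carbon to carbonyl carbon path lowers the barrier in electronic energy above the separated molecules at ωB97M-V/def2-TZVP//B3LYP-D3(BJ)/def2-SVP in the gas phase by 4.0 kcal/mol, from 18.1 kcal/mol to 14.1 kcal/mol. Which way does the fork go, then? The unsubstituted carbon to carbonyl carbon path is favoured over the substituted carbon to carbonyl carbon path, of the paths computed.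

What sets the two transition states apart? Take their position on the path: the transition state is early in both paths. Then take the balance between the two new bonds. Which one has come further? At the transition state of the unsubstituted carbon to carbonyl carbon path, C2-C6 is further along than C3-C8. Check the same thing on the other path: at the transition state of the substituted carbon to carbonyl carbon path, C2-C8 is further along than C3-C6.

Do the products differ in energy? The reaction energy in electronic energy between the separate, relaxed molecules of the two sides at ωB97M-V/def2-TZVP//B3LYP-D3(BJ)/def2-SVP in the gas phase on the substituted carbon to carbonyl carbon path, -57.7 kcal/mol, and that on the unsubstituted carbon to carbonyl carbon path, -57.2 kcal/mol, are about the same.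

And what does the method that built the geometries give for the two barriers? There, the barrier in electronic energy above the separated molecules at B3LYP-D3(BJ)/def2-SVP in the gas phase on the substituted carbon to carbonyl carbon path, 11.4 kcal/mol, is higher than that on the unsubstituted carbon to carbonyl carbon path, 7.9 kcal/mol.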